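`N#C[C:9]1=[C:7](c2ccccc2F)[C@H:5]2O[C@@H:2]1[CH:6]=[CH:3]2>>N#C[c:9]1[c:7](-c2ccccc2F)[cH:5]o[cH:2]1.[CH:3]#[CH:6]`

`N#C[C:9]1=[C:7](C(F)(F)F)[C@@H:5]2O[C@H:2]1[CH:6]=[CH:3]2>>N#C[c:9]1[c:7](C(F)(F)F)[cH:5]o[cH:2]1.[CH:3]#[CH:6]`

Read from left to right, both reactions drawn here are of one class: each is a retro-Diels-Alder loss of an alkyne from a 7-oxanorbornadiene to a furan.

The skeleton stays the same in both the 2-fluorophenyl member and the trifluoromethyl member: a six-membered carbon ring with one oxygen bridging across it, which closes two five-membered rings through that oxygen. The bridging oxygen sits on the bridgehead carbons C5 and C2, and each of these carries one hydrogen. C3 and C6 are plain alkene carbons, each with one hydrogen, joined by a double bond. C7 and C9 form the second double bond, and a cyano group sits on C9 in both molecules.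

The bond changes are the same in both reactions. C5-C3 breaks and C2-C6 breaks, and no bond forms between atoms that were apart. C6-C3 goes from a double bond to a triple bond. In the ring that stays, C7-C9 drops to a single bond, while C5-C7 and C9-C2 each rise to a double bond.

The one group that is changed stands on C7: 2-fluorophenyl in one member, trifluoromethyl in the other. C7 keeps all its neighbours as drawn. It stands next to C5, an atom that loses a bond, which places the group one atom away from a breaking bond.

Each reaction gives two molecules: acetylene from C3 and C6, and a furan with the cyano group on C9, the changed group on C7, and hydrogens on C5 and C2.

Both members' barriers are counted from the reactant at its lowest located minimum; each structure is optimised at B3LYP-D3(BJ)/def2-SVP, and the harmonic frequencies are computed on it at the same level; the level and the medium stay the same throughout: B3LYP-D3(BJ)/def2-SVP, in the gas phase; gaps of 1.0 kcal/mol or less are left uncalled; the free energies are for 298.15 K, each molecule taken as an ideal gas at 1 atm.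

In electronic energy, the 2-fluorophenyl member has a barrier of 39.1 kcal/mol and the trifluoromethyl member one of 37.8 kcal/mol, a gap of 1.3 kcal/mol with the trifluoromethyl member as the lower.

In free energy the barrier is 35.2 kcal/mol for the 2-fluorophenyl member and 33.8 kcal/mol for the trifluoromethyl member; the trifluoromethyl member's is the lower by 1.4 kcal/mol.

The change from electronic energy to free energy moves the 2-fluorophenyl member's barrier by -3.9 kcal/mol and the trifluoromethyl member's by -4.0 kcal/mol; the gap between the two, counted as the trifluoromethyl member's barrier less the 2-fluorophenyl member's, changes from -1.3 kcal/mol to -1.4 kcal/mol, by 0.1 kcal/mol.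

Over 202 counted pairs, made of 157 reactions of this class, the median size of a barrier's move is 3.7 kcal/mol, that of a gap's move 0.2 kcal/mol; 0.5 kcal/mol or less holds for eight of ten gaps; counted over the 95 pairs whose gap is called in electronic energy: the same order in free energy in 82, the other order in none, too close to call in 13; the count holds this pair too.

For a further pair of this class, the gap in electronic energy carries over to free energy as it is, within 0.5 kcal/mol in eight cases of ten; a barrier by itself moves by 3.7 kcal/mol in the median, at least twice as far as a gap (0.2 kcal/mol); these numbers are on the change of the kind of energy alone, not on how true the harmonic treatment is.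

Worked on this pair: a move of 0.1 kcal/mol, within the 0.5 kcal/mol that eight of ten keep; the order of the two holds, with the trifluoromethyl member the lower in electronic energy as in free energy.

How often such an estimate holds was counted on some computed cases of the class; for further cases it may hold less often.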